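Let us put the two molecules on the board side by side, `C[N-:4][N+:2]#[C:3]C(F)(F)F` and `C[CH:1]=[CH2:7]`, and read what sits on the reacting atoms. N4 carries the formal negative charge and a methyl group. Its neighbour N2 carries the formal positive charge and has only two bonded neighbours, N4 and C3. C3 is joined to N2 by a triple bond and bears the trifluoromethyl group. In the other molecule, C1 bears a methyl group and one hydrogen, and C7 is the methylene end of the double bond.

The whole change, with its labels, is `C[N-:4][N+:2]#[C:3]C(F)(F)F.C[CH:1]=[CH2:7]>>C[N:4]1[N:2]=[C:3](C(F)(F)F)[CH2:7][C@@H:1]1C`. As drawn, from left to right, this step is a 1,3-dipolar cycloaddition of a nitrile imine to an alkene.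

Now the drawn product, `C[N:4]1[N:2]=[C:3](C(F)(F)F)[CH2:7][C@@H:1]1C`. N4, N2, C3, C7 and C1 make up a five-membered ring, and the formal charges are gone. Two bonds form. C3-C7 joins the carbon with the trifluoromethyl group to the methylene end, and N4-C1 joins the nitrogen with the methyl group to the carbon with the methyl group. C3-N2 drops to a double bond, and C7-C1 drops to a single bond. C1 is now a stereocentre, with a methyl group, a hydrogen, N4 and C7 around it.

That leaves us with three open questions. Where on the path does the transition state lie? Do the two new bonds change together, or one after the other? And how many stages does the path have?

We need two conventions ahead of any number. The level is B3LYP-D3(BJ)/def2-SVP in the gas phase and the energies are given in electronic energy, unless something else is named; a barrier is counted from the complex of the two partners. The bond orders are of Wiberg's kind, in the IAO basis.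

Let us begin by looking at the two pairs of atoms that must end up bonded, C3 with C7 and N4 with C1, near the start of the stretch. At 2% of the stretch of the path in which the bonds change the electronic energy at B3LYP-D3(BJ)/def2-SVP in the gas phase is 4.6 kcal/mol above the complex of the two partners, with C3-C7 at 2.65 Å (bond order 0.07), N4-C1 at 2.81 Å (0.05).

Our next stop is the top of the climb. The transition state comes at 27% of the stretch of the path in which the bonds change, and judged by how far the bond changes have come, the transition state is early. The saddle point carries a barrier of 7.3 kcal/mol in electronic energy above the complex of the two partners at B3LYP-D3(BJ)/def2-SVP in the gas phase. Beside it we set a barrier of 9.9 kcal/mol in electronic energy above the complex of the two partners at ωB97M-V/def2-TZVP//B3LYP-D3(BJ)/def2-SVP in the gas phase.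

Now we put the two new bonds next to each other on the board. At what place on the path does each stand midway through its change? C3-C7 reaches half of its change at 41% of the stretch of the path in which the bonds change. N4-C1 reaches half of its change at 57% of that stretch.

And what of the profile as a whole? The path has a single stage.

Beyond the saddle point we look once more at the same two pairs of atoms, now joined in the growing ring, and at the energy there. At 75% of the stretch of the path in which the bonds change the electronic energy at B3LYP-D3(BJ)/def2-SVP in the gas phase is 23.0 kcal/mol below the complex of the two partners, with C3-C7 at 1.57 Å (bond order 0.93), N4-C1 at 2.07 Å (0.65). The point at 75% of that stretch is not the path's end: its energy stands 42.9 kcal/mol above the minimum at the product end of the path. The calculation finds a reaction energy of -65.9 kcal/mol in electronic energy between the minima at the two ends of the path at B3LYP-D3(BJ)/def2-SVP in the gas phase.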